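The task: follow the reaction `C=C/[CH:9]=[N+:3](/C)[O-:6].CS(=O)(=O)[C:2](C)=[CH2:1]>>C=C[C@H:9]1[N:3](C)[O:6][C@@:2](C)(S(C)(=O)=O)[CH2:1]1` along its path, stating which bonds change, where the transition state lies and how high the barrier stands.

The answer starts at the reactant end of the path, with the two molecules as drawn on the left. The step drawn here, read from left to right, is a 1,3-dipolar cycloaddition of a nitrone to an alkene.

In the nitrone, C9 carries one hydrogen and a vinyl group and is doubly bonded to N3. N3 bears a methyl group and the formal positive charge, and O6, singly bonded to N3, bears the formal negative charge. In the alkene, C1 is a methylene end doubly bonded to C2, and C2 carries a methyl group and a methylsulfonyl group.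

Two bonds form: C9-C1 joins the carbon of the nitrone to the methylene end, and O6-C2 joins the oxygen of the nitrone to the substituted alkene carbon. C9-N3 drops to a single bond, and so does C1-C2. N3-O6 is drawn as a single bond on both sides. The product as drawn holds a ring of five atoms, running C9, N3, O6, C2, C1 and back to C9. O6 ends up bonded to both N3 and C2, and C1 ends up as a ring methylene between C9 and C2. N3 and O6 carry no formal charge there. N3 keeps its methyl group, C9 keeps its vinyl group, and C2 keeps both of its substituents. C9 and C2 are stereocentres in the product as drawn. The transition state in question is exo, with the methylsulfonyl group as the reference group.

The atoms to watch are C9 and C1, and O6 and C2, the pairs that the two new bonds join. Throughout, unless the sentence names something else, read every energy as electronic energy at B3LYP-D3(BJ)/def2-SVP in the gas phase and every barrier as measured from the complex of the two partners. Likewise, bond orders are Wiberg bond orders in the IAO basis. 23% of the way along the stretch of the path in which the bonds change, the electronic energy at B3LYP-D3(BJ)/def2-SVP in the gas phase lies 11.0 kcal/mol above the complex of the two partners; C9-C1 measures 2.47 Å (bond order 0.13), O6-C2 measures 2.31 Å (0.13).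

Where does the transition state lie? The transition state is reached at 51% of the stretch of the path in which the bonds change.

How high does it stand? The calculation gives a barrier of 17.4 kcal/mol at B3LYP-D3(BJ)/def2-SVP in the gas phase, in electronic energy, above the complex of the two partners, alongside a barrier of 19.8 kcal/mol at ωB97M-V/def2-TZVP//B3LYP-D3(BJ)/def2-SVP in the gas phase, in electronic energy, above the complex of the two partners.

How far have the two forming bonds come there? Early or late is judged here by the bond orders: on average the two forming bonds have come 42% of their way at the transition state (early under 40%, late over 60%), which makes it central; the place on the way, in per cent of the stretch, is a second measure. The path runs in one stage.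

What separates C9 from C1 and O6 from C2 at the close of the stretch in which the bonds change? 100% of the way along the stretch of the path in which the bonds change, the electronic energy at B3LYP-D3(BJ)/def2-SVP in the gas phase lies 9.9 kcal/mol below the complex of the two partners; C9-C1 measures 1.59 Å (bond order 0.94), O6-C2 measures 1.54 Å (0.88). The point at 100% of that stretch is not the path's end: its energy stands 5.4 kcal/mol above the minimum at the product end of the path. The step carries a -15.3 kcal/mol reaction energy at B3LYP-D3(BJ)/def2-SVP in the gas phase, in electronic energy, between the minima at the two ends of the path.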